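I start with what is drawn. The reactant is `[H]/[N:5]=[CH:4]/OCC#N`. C4 carries three things: the hydrogen H4, a double bond to N5, and an oxygen. That oxygen leads on to a methylene group and then a cyano group. N5 has one hydrogen of its own. The product is `N#CC[O+]=[C-:4][NH2:5]`. There C4 has no hydrogen left and bears a formal negative charge. The oxygen next to it is drawn positive and doubly bonded to C4. N5 now holds two hydrogens.

I list the changes. C4-H4 breaks. N5-H4 forms. C4 and N5 are directly bonded, so H4, C4 and N5 make a ring of three atoms at the transition state. The cyanomethyl group sits two atoms away from C4 and takes no part in the bond changes.

Now the expectations from the structures alone. The forecaster reasoned that the bridging hydrogen would overlap poorly with both centres, and it reasoned, probably mistakenly, that the double bond would have to be largely turned into a lone pair on carbon (in the usual picture that lone pair comes from the C4-H4 bond, and the π pair ends up mainly on N5). A costly shift was therefore expected. The forecaster thought that the carbene side would lie above the reactant, so the transition state should look like the product. The forecaster argued that a hydrogen shared by both atoms at the saddle should give up one bond and take on the other in concert. It also expected a single smooth ascent and descent.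

I need conventions before I walk the path. For the energies, the level is B3LYP-D3(BJ)/def2-SVP in the gas phase and the energies are given in electronic energy, unless something else is named; a barrier is counted from the minimum at the reactant end of the path. For the bonds, bond orders are Wiberg bond orders in the IAO basis and charges are IAO charges.

I go to the reactant end of the stretch. What I want to see there is where H4 stands between its two partners. The calculation gives this for the molecule: at 1% of the stretch of the path in which the bonds change the electronic energy at B3LYP-D3(BJ)/def2-SVP in the gas phase is 61.7 kcal/mol above the minimum at the reactant end of the path, with N5-H4 at 1.62 Å (bond order 0.08), C4-H4 at 1.16 Å (0.86).

Next question: how high is the top? The calculation gives a barrier of 83.0 kcal/mol in electronic energy above the minimum at the reactant end of the path at B3LYP-D3(BJ)/def2-SVP in the gas phase. Beside it stands a barrier of 81.0 kcal/mol in electronic energy above the minimum at the reactant end of the path at ωB97M-V/def2-TZVP//B3LYP-D3(BJ)/def2-SVP in the gas phase. On the height: the blind forecast of 72.0 kcal/mol for the barrier in electronic energy above the minimum at the reactant end of the path at B3LYP-D3(BJ)/def2-SVP in the gas phase came out 11.0 kcal/mol too low.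

Where on the stretch is that top? According to the calculation, the transition state comes at 42% of the stretch of the path in which the bonds change. On the position: the blind forecast that the transition state would be late does not hold: judged by how far the bond changes have come, the transition state is central.

Now I look at each bond by itself. For the old bond, C4-H4 reaches half of its change at 44% of the stretch of the path in which the bonds change. For the new bond, N5-H4 reaches half of its change at 48% of that stretch. On the sequence: the blind forecast that the two bonds would change together along the path is left without a verdict here.

Then the form of the profile as a whole. On that: the forecast that the path would run in one stage holds: the path runs in one stage.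

I finish at the product end. The thing to look at is again H4 and its two distances. In the calculation, at 96% of the stretch of the path in which the bonds change the electronic energy at B3LYP-D3(BJ)/def2-SVP in the gas phase is 63.1 kcal/mol above the minimum at the reactant end of the path, with N5-H4 at 1.06 Å (bond order 0.81), C4-H4 at 1.66 Å (0.10).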